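The bonds that have to change can all be named from the labels in `C/[CH:6]=[S+:3]/[O-:1].CO[CH:2]=[CH2:5]>>CO[C@@H:2]1[C@@H:6](C)[S:3][O:1][CH2:5]1`. As drawn, from left to right, this step is a 1,3-dipolar cycloaddition of a sulfine (a thiocarbonyl oxide) to an alkene. Two bonds form: C6-C2 and O1-C5. C6-S3 drops to a single bond, and C2-C5 drops to a single bond. Now the partners. The sulfine is `C/[CH:6]=[S+:3]/[O-:1]`. Its carbon, C6, carries a methyl group and one hydrogen and is double-bonded to S3. S3 has a formal positive charge and is joined to O1, which has a formal negative charge. O1 is bonded to S3 alone. The alkene is methyl vinyl ether, `CO[CH:2]=[CH2:5]`. C2 carries the methoxy group and one hydrogen, and C5 is a methylene end with two hydrogens. Which end goes where is the practical point for anyone drawing the product. In the step as drawn, the methoxy-bearing C2 bonds to the methyl-bearing C6 of the sulfine, and the methylene end C5 bonds to the oxygen O1. The link between S3 and O1 is drawn as a single bond on each side of the arrow, and it stays in place. The product is `CO[C@@H:2]1[C@@H:6](C)[S:3][O:1][CH2:5]1`: a saturated five-membered ring with sulfur and oxygen side by side and no formal charges, with the methoxy group on C2 and the methyl group on the neighbouring C6, each of these two carbons drawn as a stereocentre. Barriers from the separated molecules, in electronic energy, in the gas phase, on geometries optimised at B3LYP-D3(BJ)/def2-SVP. This step's numbers are for its exo transition state, which lies above the endo one. +8.4 kcal/mol: by so much this step's barrier moves from B3LYP-D3(BJ)/def2-SVP, 15.4 kcal/mol, to B3LYP-D3(BJ)/def2-TZVP, 23.8 kcal/mol. Among the 423 steps of its class computed alike the median move is +9.3 kcal/mol; between +7.8 kcal/mol and +11.0 kcal/mol lie eight of ten: this step lies inside that span. Add the class's median to a barrier at B3LYP-D3(BJ)/def2-SVP: in eight of ten or more of these steps the sum lay within 1.7 kcal/mol of the barrier at B3LYP-D3(BJ)/def2-TZVP; on a next step of the class allow for as much. Held against this step: the sum, 24.7 kcal/mol, lies 0.9 kcal/mol from the barrier at B3LYP-D3(BJ)/def2-TZVP, 23.8 kcal/mol: inside the allowance.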